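Notes for later, so I can rebuild this step from the structures alone.

Reactant end: two separate molecules, with nothing joined between them yet. One is `c1ccc([C:1]#[N+:7][S-:3])cc1`, the other `C[C:6]#[C:8]c1ccco1`. In the sulfur-bearing molecule, C1 bears a phenyl ring and is triple-bonded to N7, and N7 carries the sulfur S3. Formal charges there: plus on N7, minus on S3. In the other molecule, C6 bears a methyl group, C8 bears a furan ring, and C6 and C8 are joined by a triple bond. The whole step as drawn: `c1ccc([C:1]#[N+:7][S-:3])cc1.C[C:6]#[C:8]c1ccco1>>C[c:6]1[s:3][n:7][c:1](-c2ccccc2)[c:8]1-c1ccco1`.

Reading across the arrow, two bonds form: C1-C8 and S3-C6. Each of them joins one molecule to the other. Keep straight which end goes where: C1, the phenyl carbon, pairs with C8, the furan carbon, and S3 pairs with C6, the methyl carbon. The product as drawn has a five-membered ring with one sulfur and one nitrogen in it, and it carries no formal charge. The phenyl ring stays on C1, the furan ring on C8 and the methyl group on C6.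

The step drawn here, read from left to right, is a 1,3-dipolar cycloaddition of a nitrile sulfide to an alkyne.

Conventions for everything below: energies are given in electronic energy at B3LYP-D3(BJ)/def2-SVP in the gas phase and a barrier is counted from the complex of the two partners, unless something else is named. Also, the bond orders are of Wiberg's kind, in the IAO basis. The path has a single stage.

Take C1-C8 and S3-C6 as the two bonds to watch: 25% of the way along the stretch of the path in which the bonds change, the electronic energy at B3LYP-D3(BJ)/def2-SVP in the gas phase lies 17.9 kcal/mol above the complex of the two partners; C1-C8 measures 2.40 Å (bond order 0.18), S3-C6 measures 2.61 Å (0.24).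

Where does the transition state lie? The transition state is reached at 28% of the stretch of the path in which the bonds change.

How high is the barrier? The calculation finds an 18.0 kcal/mol barrier at B3LYP-D3(BJ)/def2-SVP in the gas phase, in electronic energy, above the complex of the two partners. Right beside it stands a 19.2 kcal/mol barrier at ωB97M-V/def2-TZVP//B3LYP-D3(BJ)/def2-SVP in the gas phase, in electronic energy, above the complex of the two partners.

Now to place that transition state between the two ends of the path: is it early or late? Early or late is judged here by the bond orders: on average the two forming bonds have come 21% of their way at the transition state (early under 40%, late over 60%), which makes it early; the place on the way, in per cent of the stretch, is a second measure.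

Back to C1-C8 and S3-C6 on the other side of the barrier: 51% of the way along the stretch of the path in which the bonds change, the electronic energy at B3LYP-D3(BJ)/def2-SVP in the gas phase lies 8.0 kcal/mol above the complex of the two partners; C1-C8 measures 2.00 Å (bond order 0.59), S3-C6 measures 2.38 Å (0.61). At 51% of that stretch the path is not yet at its end: the energy there lies 73.3 kcal/mol above the minimum at the product end of the path. The calculation gives a reaction energy of -65.3 kcal/mol at B3LYP-D3(BJ)/def2-SVP in the gas phase, in electronic energy, between the minima at the two ends of the path. This step's reaction energy is better taken from ωB97M-V/def2-TZVP, which on the same geometries gives -75.8 kcal/mol.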